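What happens to the atoms in this step, and what does its barrier tell me about a further step of the same sort?

The ring of atoms in which the bonds change has six members at the saddle point of this step: `[H]/[N:5]=[CH:9]\C(=C)[C:4](C)([OH:3])[CH:1]=C>>C=C([CH:9]([NH2:5])[CH:1]=C)[C:4](C)=[O:3]`. The steps of one class all share one pattern of changing bonds between the same elements; in this step a carbon-carbon bond forms, a hydrogen-nitrogen bond forms, a carbon-carbon bond breaks, a hydrogen-oxygen bond breaks, a carbon-oxygen single bond becomes a double bond and a carbon-nitrogen double bond becomes a single bond; the members are steps that start from one molecule, taken from a public data set and computed anew. Of a structure only the changing bonds, and which of them have an atom in common, decide on membership; 10 non-hydrogen atoms is the largest member's size.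

At the saddle point that ring runs from C1 to C4, O3, H3, N5 and C9, and back to C1. The reactant is an open-chain molecule that holds a tertiary alcohol and an imine. C4 carries a methyl group, the hydroxyl oxygen O3 with its hydrogen H3, the vinyl group that begins at C1, and an unlabelled carbon with a methylene end. That unlabelled carbon also holds C9, which bears one hydrogen and a double bond to N5, and N5 has a hydrogen of its own.

Two bonds break and two form. C4-C1 breaks and C9-C1 forms, which hands the vinyl group from C4 to C9. O3-H3 breaks and N5-H3 forms, which hands H3 from oxygen to nitrogen. C4-O3 rises to a double bond, and C9-N5 drops to a single bond. The product is a methyl ketone with its carbonyl at C4, and C9 now bears the amino group on N5, the vinyl group and one hydrogen.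

B3LYP-D3(BJ)/def2-SVP for energies, geometries and harmonic frequencies alike, an ideal gas at 298.15 K and 1 atm; in this class one molecule passes through the saddle point, and barriers count from the minimum at the reactant end of the path. To reach a free energy of activation the electronic barrier is corrected for zero-point energy, for thermal enthalpy and, through minus the temperature times its change, for entropy. In free energy the barrier of this step reads 72.4 kcal/mol, in electronic energy 75.5 kcal/mol: they differ by the correction, -3.1 kcal/mol. Counted over 30 of the class's steps, the correction has a median of -2.8 kcal/mol; the middle four fifths reach from -4.2 kcal/mol to -1.8 kcal/mol; the step told here lies inside that range. Taking 2.8 kcal/mol off the electronic barrier of each of these steps gave the one in free energy to within 1.4 kcal/mol in at least four cases in five: the margin to keep. The rule's answer for this step is 72.7 kcal/mol, the calculated barrier 72.4 kcal/mol; they part by 0.3 kcal/mol: inside the margin.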